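Student: Where does the barrier of this step stand, and what margin do I keep on a further step of its kind?

Tutor: Take the reaction as drawn: `CC[N-:2]/[N+:8](C)=[N:9]/C.COC(=O)[CH:4]=[CH2:6]>>CC[N:2]1[N:8](C)[N:9](C)[CH2:6][C@H:4]1C(=O)OC`. As drawn, from left to right, this step is a 1,3-dipolar cycloaddition of an azimine to an alkene. Start at the ends of the azimine. N2 carries an ethyl group and the formal negative charge. N9 carries a methyl group and is drawn with a double bond to N8. The middle atom, N8, bears a methyl group of its own and the formal positive charge, and a single bond joins it to N2. On the alkene, C4 carries the methoxycarbonyl group and one hydrogen, and C6 is a methylene end. Two bonds form: N2-C4 and N9-C6. N9-N8 drops to a single bond, and C6-C4 drops to a single bond. The product is a saturated five-membered ring of N2, N8, N9, C6 and C4. It carries no formal charge, and C4 is drawn in it with a defined configuration.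

Barriers are told in electronic energy, at B3LYP-D3(BJ)/def2-SVP; every barrier is taken from the separated molecules; no structure was relaxed in a solvent model: each such model acts on the gas-phase geometries as they are. The path computed for this step runs through the exo saddle point. This step's barrier stands at 8.5 kcal/mol in a conductor-like polarizable continuum model of acetonitrile and at 7.9 kcal/mol in the SMD (solvation model based on density) continuum model of acetonitrile: a change of -0.6 kcal/mol. With 224 steps of this class counted, this change of model moves the barrier by -0.7 kcal/mol in the median; -1.2 kcal/mol to -0.3 kcal/mol covers eight of ten steps; this step, itself counted, lies within that span. For a further step that belongs to this class, the estimate of the barrier in the SMD model of acetonitrile is the value in the conductor-like model of acetonitrile less 0.7 kcal/mol; that estimate has a margin of 0.5 kcal/mol (so far does the span reach from its median); the margin is on the shift alone, not on how true either model is; more than half of the median shift is margin here (0.5 kcal/mol of 0.7 kcal/mol): the direction carries to a further step, the size much less so. Carried out on this step, the rule gives 8.5 kcal/mol less 0.7 kcal/mol, that is 7.8 kcal/mol; the calculation in the SMD model of acetonitrile gives 7.9 kcal/mol, and that leaves 0.1 kcal/mol, inside the margin; without the 0.7 kcal/mol of the rule the gap is 0.6 kcal/mol.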